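Put yourself in the forecaster's seat, class. It had the drawn structures and the bonds that change, and it had no number from any calculation. You get the same drawing: `[c:1]1([CH:2]=[CH2:7])cc(CNC(CCc2ccc(C(C)(C)C)cc2)=O)cc(F)c1NS(=O)(=O)C.C[CH:9]C>>c1c(ccc(c1)C(C)(C)C)CCC(=O)NCc1c[c:1](c(NS(C)(=O)=O)c(F)c1)[CH:2][CH2:7][CH:9](C)C`. What can you read off it? C1 is a ring carbon that carries the vinyl group, and C2 is the vinyl carbon bonded to it. C7 is the methylene end of that group. The neighbouring ring carbon bears the sulfonamide nitrogen, and the next one along bears the fluorine. On the far side of the ring hangs a long amide arm that ends in a tert-butylphenyl group. C9 is the radical carbon of the isopropyl radical. The drawing shows an addition of a carbon radical to the methylene carbon of a vinyl arene. Which bonds change? C7-C9 forms, and C7-C2 drops to a single bond.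

What did the forecaster make of this? The forecaster reasoned that a carbon-carbon sigma bond would replace a pi bond. The forecaster argued that the new radical at C2 would be delocalised into the ring. The forecaster concluded that the step should be clearly exothermic, with an early transition state. The forecaster judged additions of this type to be intrinsically easy. The forecaster pictured the radical resting against the ring or the sulfonamide through dispersion contacts. Part of that stabilisation should be lost at the saddle point, so the barrier should exceed the intrinsic one. A slight twist of the vinyl group out of the ring plane might raise the barrier a little further. The early transition state should also keep the forming bond long.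

Now, what is the barrier? Numbers mean gas-phase electronic energy, measured from the partners' complex. OrbMol v2 (a neural network potential) produced geometries and energies. The computation yields a barrier of 5.8 kcal/mol. The blind forecast of 6.5 kcal/mol for the barrier ended up 0.7 kcal/mol too high. And the energy of the whole step? For that you have a reaction energy that comes to -29.8 kcal/mol from the first minimum to the last. One arrangement and conformer of the partners was followed, and a lower one may exist.

Turn to the bonds, and look at the vinyl bond. C7-C2 shows C7-C2 of length 1.33 Å at the reactant end of the path, a C7-C2 distance of 1.35 Å at the transition state and a C7-C2 distance of 1.49 Å at the end of the path. Beside it, the computed structures give a C2-C1 distance of 1.47 Å at the path's start, a C2-C1 distance of 1.46 Å in the transition state and a C2-C1 distance of 1.41 Å at the end of the path. What about the new bond? Here you have C7-C9 of length 1.55 Å in the path's last minimum and a C7-C9 distance of 2.34 Å at the transition state. The guess of 2.32 Å for C7-C9 came out 0.02 Å too short. The potential was built to copy ωB97M-V/def2-TZVPD.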